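Which bonds have to be made and broken in the step `CC(=O)[N-:8]/[N+:7](C)=[N:5]/C.c1coc([C:4]#[CH:2])c1>>CC(=O)[N:8]1[N:7](C)[N:5](C)[CH:2]=[C:4]1c1ccco1`, what sits at the reacting atoms, and how high is the barrier?

Two bonds have to be made, N5-C2 and N8-C4. Two further bonds stay in place as bonds: N5-N7 drops to a single bond and C2-C4 drops to a double bond. The step drawn here, read from left to right, is a 1,3-dipolar cycloaddition of an azimine to an alkyne.

Take the azimine. Its chain runs through three nitrogens in a row: N8, N7, N5. N8 stands at one end, bears the formal negative charge and carries an acetyl group, attached through its carbonyl carbon. N7, the middle nitrogen, bears the formal positive charge and a methyl group, and a double bond joins it to N5. N5 stands at the other end and carries a methyl group of its own. So N8 and N5 are the two atoms of the chain that take up new bonds, with an acetyl group at one and a methyl group at the other.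

Now the alkyne. Its triple bond joins C2 and C4. C2 is the terminal carbon and carries a hydrogen. C4 carries a furan ring, attached at the ring carbon next to the ring oxygen. The two ends of the alkyne are thus unlike as well.

The pairing as drawn puts N5 on the hydrogen-bearing C2, and N8 on the furan-bearing C4. What is new in the product is a five-membered ring, closed by these two bonds, with the formal charges gone. The ring keeps the acetyl group on N8, a methyl group on each of N7 and N5, the hydrogen on C2 and the furan on C4.

Gas phase, electronic energies, barriers from the separated molecules; the geometries come from B3LYP-D3(BJ)/def2-SVP. At B3LYP-D3(BJ)/def2-SVP this step's barrier is 4.9 kcal/mol, at ωB97M-V/def2-TZVP 10.9 kcal/mol: a move by +6.0 kcal/mol. For that change the class's median is +6.0 kcal/mol over 255 steps computed alike; eight of ten lie between +3.8 kcal/mol and +7.3 kcal/mol; this step lies inside that span. For a next step of this class computed alike: add the class's median to the barrier at B3LYP-D3(BJ)/def2-SVP and allow for 2.2 kcal/mol: so near the sum came to the barrier at ωB97M-V/def2-TZVP in eight of ten or more of these steps. Held against this step: the sum, 10.9 kcal/mol, lies 0.0 kcal/mol from the barrier at ωB97M-V/def2-TZVP, 10.9 kcal/mol: inside the allowance.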